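`c1[c:8]([CH3:3])[c:10](-[c:4]2[c:1]([C:5]#N)ccc([C@H](OCc3cccc(Br)c3)c3n(cnc3)C)[cH:6]2)[cH:9]cc1`

A: The molecule holds an imidazole ring, a central benzene ring, a methyl-bearing benzene ring and a bromine-bearing benzene ring. The central ring is bonded directly to the methyl-bearing ring through C10-C4. Elsewhere on the central ring, a carbon bearing a hydrogen links it to the imidazole ring and to an oxygen, and a methylene group leads from that oxygen to the bromine-bearing ring.

B: Here is the drawing: `c1[c:8]([CH3:3])[c:10](-[c:4]2[c:1]([C:5]#N)ccc([C@H](OCc3cccc(Br)c3)c3n(cnc3)C)[cH:6]2)[cH:9]cc1`

A: Both energies and geometries stem from a neural network potential named OrbMol v2.

B: Which part moves, among all those rings and links?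

A: The ring holding C10 turns about C10-C4, while the ether arm and the imidazole ring stay out at the far edge of the central ring. The step is a turn about the bond linking two aromatic rings, through the flat form.

B: Which atoms flank that bond on each ring?

A: Next to the axis, C1 bears a cyano group, C6 bears a hydrogen, C8 bears a methyl group and C9 bears a hydrogen.

B: And which way round does the ring travel?

A: Going through the plane brings C8 past C6 and C9 past C1.

B: A second flat form, C8 beside C1, was left out. The drawing leaves several things open, then. How near to one plane do the rings come, how tight are the contacts, does the axis stretch, and how high is the barrier?

A: Take the twist first. The twist about C10-C4 reads 4° at the saddle point, against about 55° at the start and about 75° at the end. The dihedral angle C8-C10-C4-C1 measures 176° at the transition state.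

B: How tight do those contacts get on each edge of the axis?

A: At the transition state, where C8 meets C6, H3···H6 is down to 1.89 Å. At the saddle point, where C9 meets C1, H9···C5 is down to 2.05 Å.

B: The potential stands in for ωB97M-V in def2-TZVPD. Does the joining bond give way, and does the ring bend aside at C4?

A: C10-C4 stands at 1.51 Å at the saddle point, against 1.49 Å at the start and 1.49 Å at the end. The angle C10-C4-C1 is 122° at the start, 125° at the saddle point and 121° at the end.

B: Now the energies. What does the passage cost?

A: The zero is the starting form, with gas-phase electronic energy. The route from the start crosses a barrier of 12.6 kcal/mol. The path was followed from a single starting conformer.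

B: Do the start and the end lie level with each other?

A: The second minimum sits 1.5 kcal/mol above the first. From the end, the ring meets a barrier of 11.1 kcal/mol for the way back.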